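`COC(=O)[C:2]#[N+:4][S-:9].C/[CH:3]=[N:6]/c1ccccc1`

I need two new bonds, C2-C3 and S9-N6, in this reaction: `COC(=O)[C:2]#[N+:4][S-:9].C/[CH:3]=[N:6]/c1ccccc1>>COC(=O)[C:2]1=[N:4][S:9][N:6](c2ccccc2)[C@@H:3]1C`. Nothing on my list breaks. C2-N4 is triple as drawn on the left and double as drawn on the right. C3-N6 drops to a single bond. In the left-hand molecule N4 carries a formal positive charge and S9 a formal negative charge. Both formal charges are gone in the product. The ester group stays on C2, the phenyl group stays on N6, and the methyl group stays on C3. The product as drawn holds a five-membered ring.

The step drawn here, read from left to right, is a 1,3-dipolar cycloaddition of a nitrile sulfide to an imine. This way round is one of two ways in which these two partners could add; calculation alone does not settle which way such partners take in an experiment.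

Now my questions. How high is the climb to the saddle point? Does one number describe it? What becomes of that number as I move from one kind of energy to the next?

I fix my convention now: unless something else is named, barriers are counted from the separated molecules and given in electronic energy, in the gas phase, at ωB97M-V/def2-TZVP//B3LYP-D3(BJ)/def2-SVP. My starting point is a barrier of 13.3 kcal/mol at ωB97M-V/def2-TZVP//B3LYP-D3(BJ)/def2-SVP in the gas phase, in electronic energy, above the separated molecules.

Zero-point energy is the vibrational energy that a molecule keeps even in its lowest vibrational state. With that term included, I write down a barrier of 14.2 kcal/mol at ωB97M-V/def2-TZVP//B3LYP-D3(BJ)/def2-SVP in the gas phase, in electronic energy with zero-point energy, above the separated molecules. For the shift, at B3LYP-D3(BJ)/def2-SVP in the gas phase, electronic energy with zero-point energy in place of electronic energy moves the barrier, counted from the separated molecules, by 0.9 kcal/mol: the two values count as about the same.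

Next I have a barrier of 13.7 kcal/mol at ωB97M-V/def2-TZVP//B3LYP-D3(BJ)/def2-SVP in the gas phase, in enthalpy, above the separated molecules. On the shift, at B3LYP-D3(BJ)/def2-SVP in the gas phase, enthalpy in place of electronic energy moves the barrier, counted from the separated molecules, by 0.4 kcal/mol: the two values count as about the same.

I move on again. The calculation gives a barrier of 27.3 kcal/mol at ωB97M-V/def2-TZVP//B3LYP-D3(BJ)/def2-SVP in the gas phase, in free energy (harmonic, 1 atm), above the separated molecules. At B3LYP-D3(BJ)/def2-SVP in the gas phase, free energy (harmonic, 1 atm) in place of electronic energy raises the barrier, counted from the separated molecules, by 14.0 kcal/mol.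

I turn to the low modes and keep the pressure. The treatment after Grimme brings a barrier of 28.4 kcal/mol at ωB97M-V/def2-TZVP//B3LYP-D3(BJ)/def2-SVP in the gas phase, in free energy (low modes after Grimme, 1 atm), above the separated molecules.

The standard state is my final switch. With the low modes treated that same way, I arrive at a barrier of 26.5 kcal/mol at ωB97M-V/def2-TZVP//B3LYP-D3(BJ)/def2-SVP in the gas phase, in free energy (low modes after Grimme, 1 M), above the separated molecules. The harmonic treatment in that standard state stands at a barrier of 25.4 kcal/mol at ωB97M-V/def2-TZVP//B3LYP-D3(BJ)/def2-SVP in the gas phase, in free energy (harmonic, 1 M), above the separated molecules.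

Now I go to where the step leads.

I record a -18.2 kcal/mol reaction energy at B3LYP-D3(BJ)/def2-SVP in the gas phase, in electronic energy, between the minima at the two ends of the path.

I also record a -30.1 kcal/mol reaction energy at ωB97M-V/def2-TZVP//B3LYP-D3(BJ)/def2-SVP in the gas phase, in electronic energy, between the minima at the two ends of the path.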